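`S=C(N/N=C(\c1ncccc1)C)[N:5]1[CH2:3][C@@H:8]([O:4][C@@H:2]([CH3:7])[CH2:6]1)[CH3:1]`

Start at the edges of the ring: a methyl group, C1, hangs on C8, another methyl, C7, hangs on C2, and N5 carries a thiocarbonyl carbon, from which a hydrazone chain runs out to a carbon bearing a methyl group and a pyridine ring. Here is the whole thing: `S=C(N/N=C(\c1ncccc1)C)[N:5]1[CH2:3][C@@H:8]([O:4][C@@H:2]([CH3:7])[CH2:6]1)[CH3:1]`. Both geometries and energies were taken from a neural network potential, OrbMol v2. The part that moves is the ring C3-C8-O4-C2-C6-N5, with O4 between the methyl-bearing carbons C8 and C2, and N5 opposite O4, between the ring methylenes C3 and C6. What happens here is a morpholine ring moving out of its chair. The line drawing fixes the configuration at C8 and C2 but leaves the ring shape open, and that gives me a list to work through. Which chair is the start, and where do C1 and C7 point in it? What shape does the ring reach at the end? Does the ring pucker deepen along the way, and does N5 stay flat? How much energy does the trip take, and does the end form sit above the start?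

The chair is the one in which C1 on C8 is equatorial and C7 on C2 is axial. The path starts from this chair, which need not be the lower one. The two minima are a chair and a twist-boat. The total pucker of the ring goes from 0.56 Å in the chair to 0.55 Å in the transition state and to 0.74 Å in the twist-boat. The angle sum at N5 goes from about 360° in the chair to 358° in the transition state and to about 360° in the twist-boat. The potential stands in for ωB97M-V with def2-TZVPD. That covers the shapes, and the energy side of my list comes next. The measure is gas-phase electronic energy, from the starting form. Getting out of the chair takes a barrier of 9.1 kcal/mol. The barrier belongs to a single starting conformer. Counted from the start, the final form is 3.0 kcal/mol higher. That leaves 6.1 kcal/mol for the reverse step. This is the first leg of a ring inversion; the way on to the other chair was not computed.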